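In `O=[N+]([O-])c1ccc[c:2]([N+:4]#[C-:8])c1>>O=[N+]([O-])c1ccc[c:2]([C:8]#[N:4])c1` one bond has to be made, C2-C8, and one has to be broken, C2-N4. As drawn, from left to right, this step is a rearrangement of an isocyanide to a nitrile.

The starting material is a benzene ring carrying two groups, a nitro group and an isocyano group, and they stand meta to each other: one ring carbon bearing hydrogen lies between their two ring carbons on the short way round, three on the long way. That makes four ring hydrogens in all.

C2 is the ring carbon to watch. It is bonded to its two ring neighbours and to N4 of the isocyano group. N4 is the middle atom of that group: it is drawn with a formal plus charge, bonded to C2 on one side and joined to C8 by a triple bond on the other. C8 is the end atom, drawn with a formal minus charge, and it carries nothing beyond N4. The group hangs on the ring by its nitrogen, with its carbon out at the end.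

Reactant and product hold the same atoms; one molecule goes to one molecule. The nitro group is drawn alike on both sides, with its nitrogen, its two oxygens and their formal charges.

In the product, `[N:4]#[C:8][c:2]1cccc([N+](=O)[O-])c1`, the new bond C2-C8 ties the ring to carbon, and N4 is now the end atom, with no formal charge on it or on C8. The ring carries a cyano group where the isocyano group stood.

Both barriers are electronic energies in the gas phase, counted from the reactant at its lowest located minimum, on geometries from B3LYP-D3(BJ)/def2-SVP. Between B3LYP/def2-SVP and B3LYP-D3(BJ)/def2-SVP this step's barrier moves by +0.2 kcal/mol: from 42.2 kcal/mol to 42.4 kcal/mol. Among the 192 steps of its class computed alike the median move is +0.2 kcal/mol; between -0.1 kcal/mol and +0.4 kcal/mol lie eight of ten: this step lies inside that span. The class's median move, +0.2 kcal/mol, is small: what counts on a next step of this class computed alike is the allowance: the barrier at B3LYP/def2-SVP with the median added came within 0.3 kcal/mol of the barrier at B3LYP-D3(BJ)/def2-SVP in eight of ten or more of these steps. Tried on this step: 42.4 kcal/mol expected, 42.4 kcal/mol found at B3LYP-D3(BJ)/def2-SVP: off by 0.0 kcal/mol, inside the allowance.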